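`CC(=O)[C:7]#[N+:6][O-:3].CN(C)C(=O)[C:8]#[CH:2]`

Which bonds change when this nitrile oxide meets this alkyne, and how high is the barrier?

Five reacting atoms, C7, N6, O3, C8 and C2, form the ring at the transition state in which the bonds change, and the reaction as drawn is `CC(=O)[C:7]#[N+:6][O-:3].CN(C)C(=O)[C:8]#[CH:2]>>CC(=O)[c:7]1[n:6][o:3][c:8](C(=O)N(C)C)[cH:2]1`. As drawn, from left to right, this step is a 1,3-dipolar cycloaddition of a nitrile oxide to an alkyne.

Take the two molecules in turn. The nitrile oxide is `CC(=O)[C:7]#[N+:6][O-:3]`. Its reacting chain runs from C7 through N6 to O3. C7 is joined to N6 by a triple bond, N6 carries a formal positive charge, and O3, joined to N6 by a single bond, carries a formal negative charge. The other neighbour of C7 is the carbonyl carbon of an acetyl group.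

The alkyne is `CN(C)C(=O)[C:8]#[CH:2]`. C2 and C8 are joined by a triple bond. C2 is the terminal carbon and bears one hydrogen. C8 bears the carbonyl carbon of a dimethylamide group, whose nitrogen carries two methyl groups.

Now the changes. The new bond C7-C2 forms between the carbon of the nitrile oxide and the hydrogen-bearing end of the alkyne. The new bond O3-C8 forms between the oxygen of the nitrile oxide and the end of the alkyne that bears the dimethylamide group. Two bonds form, and none breaks as drawn. C7-N6 drops to a double bond. C2-C8 drops to a double bond.

The product is `CC(=O)[c:7]1[n:6][o:3][c:8](C(=O)N(C)C)[cH:2]1`. New in it is a five-membered ring closed by C7-C2 and O3-C8, with no formal charge on N6 or O3; C7 bears the acetyl group, C2 its hydrogen and C8 the dimethylamide group.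

Both barriers count from the separated molecules, at B3LYP-D3(BJ)/def2-SVP in the gas phase, with geometries and harmonic frequencies of that level; in this class two molecules meet at the saddle point. Added here is the change in zero-point energy, the energy that a molecule's vibrations keep even at absolute zero. 3.2 kcal/mol in electronic energy, 3.7 kcal/mol with zero-point energy: a correction of +0.5 kcal/mol. 118 reactions counted for the class: a median correction of +0.6 kcal/mol, four in five between +0.3 kcal/mol and +1.0 kcal/mol. Adding 0.6 kcal/mol to the electronic barrier of each of these reactions gave the one with zero-point energy to within 0.4 kcal/mol in at least four cases in five: the margin to keep. Here: 3.2 kcal/mol plus 0.6 kcal/mol makes 3.8 kcal/mol, against 3.7 kcal/mol computed: 0.1 kcal/mol apart, inside the margin.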